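Here is my step, `O=[C:7]1[CH2:8][CH:4]=[C:3](c2ccco2)[CH2:6][O:9]1>>O=[C:7]=[O:9].c1coc([C:3]([CH:4]=[CH2:8])=[CH2:6])c1`: which bonds change, and what do I allow for on its barrier?

Let us start with what the drawing gives you. The reactant is a ring of six atoms, C7, C8, C4, C3, C6 and O9 in that order. On C3 sits a furan ring, joined through the furan carbon next to its oxygen, and C3 also carries the double bond to C4, which bears one hydrogen. C7 is a carbonyl carbon: it holds an oxygen outside the ring by a double bond and O9 inside the ring by a single bond, so the ring contains an ester group. C8 and C6 are methylene groups with two hydrogens each; C8 stands between the carbonyl carbon and C4, and C6 stands between C3 and the ring oxygen O9.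

As drawn, from left to right, this step is a retro-hetero-Diels-Alder loss of carbon dioxide from a 3,6-dihydro-2-pyranone to a diene.

Now take the bonds one at a time. Two bonds break, C8-C7 and C6-O9, and these are the two ring bonds that tie O9 and C7 to the four other ring carbons. Among those carbons, C8-C4 rises to a double bond and C3-C6 rises to a double bond, while C4-C3, the one double bond of the ring, drops to a single bond. O9-C7 rises to a double bond as well. The ring is open and two molecules stand in its place: carbon dioxide, whose carbon C7 now bears two double-bonded oxygens, and an open-chain diene with methylene ends at C6 and C8 and the furan ring on the inner carbon C3.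

On geometries from B3LYP-D3(BJ)/def2-SVP throughout: electronic energies in the gas phase, with barriers from the reactant at its lowest located minimum. 42.2 kcal/mol at B3LYP-D3(BJ)/def2-SVP, 39.3 kcal/mol at B3LYP-D3(BJ)/def2-TZVP: this step's barrier moves by -2.9 kcal/mol between the two. In its class, 476 steps computed alike, the same change comes to -2.9 kcal/mol in the median and to between -3.5 kcal/mol and -2.3 kcal/mol in eight of ten: this step lies inside that span. What to allow for on a next step of this class computed alike: 0.6 kcal/mol around the barrier at B3LYP-D3(BJ)/def2-SVP with the class's median added, as in eight of ten or more of these steps. On this step itself 42.2 kcal/mol with the median added gives 39.3 kcal/mol, 0.0 kcal/mol from the 39.3 kcal/mol at B3LYP-D3(BJ)/def2-TZVP: within that allowance.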